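In `C[B:2](C)[C@@H:3]1[CH:1]=[CH:5][C:4](c2cccc(F)c2)=[CH:7]1>>C[B:2](C)[C@H:1]1[CH:3]=[CH:7][C:4](c2cccc(F)c2)=[CH:5]1`, which bonds have to be made and broken, and how far does the barrier of the step depend on the way it is computed?

Start with the two bonds drawn as changing: B2-C1 has to be made, and B2-C3 has to be broken. The step drawn here, read from left to right, is a [1,5]-sigmatropic shift of a boryl group around a cyclopentadiene ring. The two sides of this step are mirror images of one molecule, which a drawing without stereo marks does not show: the step is degenerate.

Now let us read the reactant slowly. Its ring has five carbons, and going round it we meet C3, C1, C5, C4 and C7, with C7 joined back to C3. C3 is the one saturated ring atom. It carries a hydrogen and the boron B2, and B2 carries two methyl groups. C1 and C5 share one ring double bond, C4 and C7 share the other, and the single bond C5-C4 links the two. C1, the carbon that has to take up the boron, is a ring neighbour of C3 and carries one hydrogen. C4 carries a meta-fluorophenyl group.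

In the product the saturated ring atom is C1, which bears a hydrogen and the dimethylboryl group, while C3 is a doubly bonded ring carbon with one hydrogen. C3-C7 rises to a double bond, and so does C5-C4. C1-C5 drops to a single bond, and so does C4-C7.

Barriers from the reactant at its lowest located minimum, in electronic energy, in the gas phase, on geometries optimised at B3LYP-D3(BJ)/def2-SVP. The barrier of this step: 4.9 kcal/mol at B3LYP/def2-SVP; 4.6 kcal/mol at B3LYP-D3(BJ)/def2-SVP; the move, -0.3 kcal/mol. Computed alike, 92 steps of its class show a median move of +0.1 kcal/mol; eight of ten moves range from -0.9 kcal/mol to +0.8 kcal/mol: this step lies inside that span. The class's median move, +0.1 kcal/mol, is slight, and the allowance is what counts; the B3LYP-D3(BJ)/def2-SVP barrier of a next step computed alike is estimated from its B3LYP/def2-SVP barrier by adding the class's median, and 1.0 kcal/mol is the allowance: the sum lay that near in eight of ten or more of the steps counted. By themselves this step's two barriers differ by 0.3 kcal/mol; the class's median added gives a sum of 5.0 kcal/mol, 0.4 kcal/mol away: within the allowance; for this one step adding the median widens the miss. None of the 92 steps counted is this step.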